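`COC(=O)[N-:6][N+:7](C)=[CH2:9].O=C[CH:2]=[CH2:5]>>COC(=O)[N:6]1[N:7](C)[CH2:9][CH2:5][C@@H:2]1C=O`

`COC(=O)[N-:6][N+:7](C)=[CH2:9].C[CH:2]=[CH2:5]>>COC(=O)[N:6]1[N:7](C)[CH2:9][CH2:5][C@H:2]1C`

The pair shown is made of two reactions of a single class: each time, from left to right as drawn, a 1,3-dipolar cycloaddition of an azomethine imine to an alkene.

The single change between the two structures is the group on C2 of the alkene: a formyl group in the formyl member, a methyl group in the methyl member. On the left-hand side of each reaction stand two molecules. One is the azomethine imine, the same in both members, with a negative formal charge on N6, which carries the ester group, a positive formal charge on N7, and a double bond from N7 to the methylene carbon C9. The other is the alkene, with a double bond between its methylene end C5 and C2. On the right-hand side of each reaction stands one molecule, and it has a five-membered ring. That ring runs from N6 through N7, C9, C5 and C2 back to N6. C9-C5 forms and N6-C2 forms. C9-N7 drops to a single bond, C5-C2 drops to a single bond, and the formal charges on N6 and N7 are gone. The changed group sits on C2, an atom whose bonds change, on each side: on the left-hand side C2 is an alkene carbon, and on the right-hand side it is a ring carbon bonded to N6.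

Which member has the lower, that is the more negative, reaction energy is said only for differences above 1.0 kcal/mol; either member's reaction energy is a difference between the separate, relaxed molecules of the two sides: right-hand side less left-hand side; reactants and products keep their gas-phase structures, and the solvent model is applied to these in a single-point calculation; the level B3LYP-D3(BJ)/def2-SVP and electronic energy are common to the four reaction energies.

In the gas phase, -49.2 kcal/mol is computed as the reaction energy of the formyl member, -50.9 kcal/mol as that of the methyl member; the methyl member's reaction energy is the lower of the two, by 1.7 kcal/mol.

The formyl member's reaction energy in a conductor-like polarizable continuum model of acetonitrile amounts to -43.4 kcal/mol, the methyl member's to -47.4 kcal/mol, so that the methyl member lies 4.0 kcal/mol lower.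

Run the methyl member's reaction forwards and the formyl member's backwards, on paper: the energy of that exchange is the methyl member's reaction energy less the formyl member's.

The step from the gas phase to the conductor-like model of acetonitrile changes the reaction energy of the formyl member by +5.8 kcal/mol and that of the methyl member by +3.5 kcal/mol: the difference goes from -1.7 kcal/mol to -4.0 kcal/mol, a change of 2.3 kcal/mol.

For 288 counted pairs from 303 reactions of the class, signs aside, the median is 5.5 kcal/mol for a reaction energy's shift and 0.8 kcal/mol for a difference's change, and 1.6 kcal/mol bounds the change in eight pairs out of ten; 200 pairs can be ranked in the gas phase, and in the conductor-like model of acetonitrile the ranking is unchanged in 165, reversed in 3 and lost, as too close, in 32; this pair was itself counted for the class.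

In the case of one more pair from this class, take the difference as it stands in the gas phase and use that value in the conductor-like model of acetonitrile: eight pairs out of ten stay within 1.6 kcal/mol; the ranking is kept in 165 of 200 ranked pairs; one reaction energy alone shifts by 5.5 kcal/mol in the median, at least double the 0.8 kcal/mol of a difference; what is measured is the change of medium, not the error of the continuum model.

For this pair the rule is off by 2.3 kcal/mol, a miss outside the 1.6 kcal/mol that covers eight pairs in ten; and the methyl member keeps the lower reaction energy from the gas phase to the conductor-like model of acetonitrile.

How often such an estimate holds was counted on some computed cases of the class; for further cases it may hold less often.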